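A forecaster working from the drawn structures alone could see the atoms, the bonds that change, the level and the medium, but no number of the calculation. The reaction as drawn is `C[B:9](C)[C:7](C)(C)[C:1](c1ccncc1)=[O:2]>>C[B:9](C)[O:2][C:1](c1ccncc1)=[C:7](C)C`. The step drawn here, read from left to right, is a 1,3-shift of boron from carbon to oxygen in an alpha-boryl ketone.

On the left, B9 carries two methyl groups and is bonded to C7. C7 bears two further methyl groups and is joined to the carbonyl carbon C1, which also carries a pyridyl ring. On the right, B9 is bonded to O2, and C1 and C7 are joined by a double bond. B9-O2 forms and B9-C7 breaks. C7-C1 rises to a double bond, and C1-O2 drops to a single bond.

The forecaster pictured the empty p orbital on boron reaching toward an oxygen lone pair. It reasoned that the electrons of the boron-carbon bond would flow into the carbonyl pi system. The forecaster reasoned that methyl groups alone on boron would leave it strongly electrophilic. The pyridyl ring should conjugate with the forming double bond and should make C1 a good acceptor of electron density. The two methyl groups on C7 were expected to stabilise the developing double bond to C1. A strong boron-oxygen bond in exchange for a weaker boron-carbon bond should make the step clearly downhill. The forecaster inferred its figure for the barrier from these points. The forecaster argued that the geometry across the carbonyl would leave B9-O2 partly made and B9-C7 partly broken at the transition state. It concluded that the transition state would be central. The forecaster expected B9-C7 to be stretched and B9-O2 to remain short of a full bond. It inferred a length for each.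

The climb is the next thing to settle. Here the level is ωB97M-V/def2-TZVP//B3LYP-D3(BJ)/def2-SVP in the gas phase, energies are told in electronic energy and a barrier is measured from the minimum at the reactant end of the path, save where something else is named. For this shift of boron the calculation gives a barrier that comes to 6.1 kcal/mol in electronic energy above the minimum at the reactant end of the path at ωB97M-V/def2-TZVP//B3LYP-D3(BJ)/def2-SVP in the gas phase. The blind forecast of 13.0 kcal/mol for the barrier in electronic energy above the minimum at the reactant end of the path at ωB97M-V/def2-TZVP//B3LYP-D3(BJ)/def2-SVP in the gas phase was 6.9 kcal/mol too high. The overall step comes with a reaction energy of -24.9 kcal/mol in electronic energy between the minima at the two ends of the path at ωB97M-V/def2-TZVP//B3LYP-D3(BJ)/def2-SVP in the gas phase.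

The geometry of the saddle region is the next question, starting with the bond that boron gives up. The optimised structures have B9-C7 measuring 1.65 Å at the reactant end of the path and B9-C7 measuring 1.90 Å at the transition state. The forecast of 1.95 Å for B9-C7 was 0.05 Å too long, which counts as a hit. The bond that boron takes up on oxygen appears with B9-O2 measuring 1.37 Å at the product end of the path and B9-O2 measuring 1.57 Å at the transition state. The forecast of 1.85 Å for B9-O2 was 0.28 Å too long.

Lengths alone leave open how the bonding is shared out along the path, and the electron count of each bond addresses that. Bond orders are Wiberg bond orders in the IAO basis and charges are IAO charges, at B3LYP-D3(BJ)/def2-SVP. The two bonds to boron carry a bond order of 0.71 for B9-O2 at the transition state and a bond order of 0.52 for B9-C7. Within the carbon and oxygen framework the calculation has a bond order of 1.25 for C7-C1 and a bond order of 1.30 for C1-O2. B9-O2 has covered 48% of the way to its product bond order, and B9-C7 has covered 41% of the way to its product bond order. On average the two forming and breaking bonds stand at 44% of their change in bond order, with a synchronicity of 0.92 at the transition state. Along the path the bonds change in one stage. The blind forecast that the transition state would be central holds: the transition state is central.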